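`C/[N:6]=[C:4](\C)[N:8](O)[C:2](C)=O`

We start with the ring in which everything happens: C2, N6, C4 and N8, four atoms closing a ring at the transition state. Here is the starting molecule, `C/[N:6]=[C:4](\C)[N:8](O)[C:2](C)=O`. N8 carries a hydroxyl group and the acetyl carbon C2, and it is joined to C4, which holds a double bond to the methyl-bearing N6. In the product, `C[N:6]([C:2](C)=O)/[C:4](C)=[N:8]/O`, the acetyl group sits on N6. So C2-N6 forms and N8-C2 breaks. Along with that, N8-C4 rises to a double bond and C4-N6 drops to a single bond.

What do we want to know? How high is the barrier for this acyl shift, and how much time does that barrier stand for?

Let us fix the convention: barriers are counted from the minimum at the reactant end of the path; unless something else is named they are given in free energy (low modes after Grimme, 1 M), in the gas phase, at ωB97M-V/def2-TZVP//B3LYP-D3(BJ)/def2-SVP. For the shift of C2 from N8 to N6 the calculation finds a barrier of 21.6 kcal/mol in free energy (low modes after Grimme, 1 M) above the minimum at the reactant end of the path at ωB97M-V/def2-TZVP//B3LYP-D3(BJ)/def2-SVP in the gas phase.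

Now we translate. A rate constant here is what transition state theory gives for such a barrier at one temperature, for the gas phase. A half-life is the time after which half of the starting molecules are left at that rate constant.

Transition state theory then returns an Eyring rate constant of 9.6 x 10^-4 s-1 at 298.15 K (25 °C), from the free energy (low modes after Grimme, 1 M) barrier carried to that temperature. That rate constant yields a half-life of 12.1 min at 298.15 K (25 °C), from the free energy (low modes after Grimme, 1 M) barrier carried to that temperature. Such a time is counted in minutes. At the other temperature we have an Eyring rate constant of 2.9 x 10^-1 s-1 at 353 K (80 °C), from the free energy (low modes after Grimme, 1 M) barrier carried to that temperature, which corresponds to a half-life of 2.4 s at 353 K (80 °C), from the free energy (low modes after Grimme, 1 M) barrier carried to that temperature. That is a matter of seconds. We can also turn the question round and obtain a temperature of 12 °C at which the half-life comes to one hour.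

We write one caution beside all of these times. None of these times is sharper than the barrier behind it, and a barrier at this level may be off by 3 to 5 kcal/mol, which at room temperature is a factor of about 160 to 4,600 in rate.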